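`O=c1o[cH:8][cH:2][cH:4][c:3]1F.[CH:1]#[CH:7]>>O=C1O[C@H:8]2[CH:2]=[CH:4][C@:3]1(F)[CH:1]=[CH:7]2`

`O=c1o[cH:8][cH:2][cH:4][c:3]1F.Br[C:1]#[CH:7]>>O=C1O[C@H:8]2[CH:2]=[CH:4][C@:3]1(F)[C:1](Br)=[CH:7]2`

Taken from left to right as drawn, each of the two reactions is a Diels-Alder reaction of a 2-pyrone with an alkyne.

Same in both: the left-hand side holds the fluorinated pyrone, a six-membered ring of one oxygen and five carbons. Going round it: ring oxygen, the carbonyl carbon, C3 with the fluorine on it, C4, C2, C8, and back to the ring oxygen. Beside it stands a two-carbon alkyne, C1-C7. The right-hand side of each member is one bicyclic molecule with bridgeheads C3 and C8, joined by three two-atom bridges: the carbonyl carbon with the ring oxygen, C4 with C2, and C1 with C7.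

New on the right: C3-C1 forms and C8-C7 forms. No bond between any two atoms is gone. C2-C8 and C3-C4 each drop to a single bond, C4-C2 rises to a double bond, and C1-C7 goes from triple to double.

The one group that differs sits on C1: a hydrogen in the hydrogen member, a bromine in the bromo member. On the left-hand side that puts it on an alkyne carbon, directly on an atom whose bonds change. On the right-hand side it stays on C1, now a double-bond carbon bonded to the bridgehead C3.

The four reaction energies are electronic energies, computed for the gas phase; lower means further towards the negative; at 1.0 kcal/mol or less apart, two reaction energies are too close to call; both reaction energies are defined alike: the difference between the separate, relaxed molecules of the two sides, with the left-hand side subtracted; at neither level is a structure relaxed again: reactants and products stand as optimised at B3LYP-D3(BJ)/def2-SVP.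

The reaction energies at M06-2X/def2-TZVP are -36.8 kcal/mol (the hydrogen member) and -39.4 kcal/mol (the bromo member): a difference of 2.6 kcal/mol, and the bromo member lies lower.

At ωB97M-V/def2-TZVP the reaction energy of the hydrogen member is -40.9 kcal/mol and that of the bromo member -44.5 kcal/mol: the bromo member is lower in reaction energy by 3.6 kcal/mol.

The difference, the bromo member's reaction energy less the hydrogen member's, is itself a reaction energy: that of a formal exchange, the bromo member's reaction run forwards and the hydrogen member's run backwards.

As the level changes, the hydrogen member's reaction energy shifts by -4.1 kcal/mol, the bromo member's by -5.1 kcal/mol; the difference reads -2.6 kcal/mol at M06-2X/def2-TZVP and -3.6 kcal/mol at ωB97M-V/def2-TZVP and so changes by 1.0 kcal/mol.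

For 550 counted pairs from 320 reactions of the class, a pair's difference changes by a median of 0.5 kcal/mol, against 4.8 kcal/mol for a reaction energy alone, both as sizes; in eight pairs out of ten the change is 0.8 kcal/mol or less; ranking is possible at M06-2X/def2-TZVP for 435 pairs: at ωB97M-V/def2-TZVP the ranking comes out the same in 402, opposite in none, too close to call in 33; this pair was itself counted for the class.

If a further pair from the class is to be judged, the difference at ωB97M-V/def2-TZVP can be put equal to the one at M06-2X/def2-TZVP, a rule that is off by 0.8 kcal/mol or less eight times out of ten; of the 435 ranked pairs the ranking survives in 402; a difference changes by 0.5 kcal/mol in the median, a reaction energy on its own shifts by 4.8 kcal/mol: at least twice as much; whether either level is right in itself, these counts do not say.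

Held against that rule, this pair's difference changes by 1.0 kcal/mol, outside the rule's 0.8 kcal/mol; the ranking is the same both times: the bromo member lies lower at M06-2X/def2-TZVP and at ωB97M-V/def2-TZVP.

How often such an estimate holds was counted on some computed cases of the class; for further cases it may hold less often.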